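What can be trusted before any energy is known? Only the drawing: `C[C:8]1=[CH:1][CH:3]=[CH:7]C1.FC[CH:5]=[O:4]>>C[C@@:8]12C[C@@H:7]([CH:3]=[CH:1]1)[O:4][C@@H:5]2CF`. The diene `C[C:8]1=[CH:1][CH:3]=[CH:7]C1` meets the aldehyde `[O:4]=[CH:5]CF`. Two bonds form, C8-C5 and C7-O4. The path is the exo one, and its reacting atoms form a ring of six atoms. C8 carries a methyl group, which places that group directly on an atom that gains a bond. C5 carries a hydrogen and the fluoromethyl arm, and C7 carries a hydrogen. In the drawn product C5-O4 drops to a single bond, C8-C1 and C3-C7 drop to single bonds, and C1-C3 rises to a double bond. The second member, `CO[C:8]1=[CH:1][CH:3]=[CH:7]C1`, differs in one place: a methoxy group stands on C8 where the methyl group stood.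

What might one say from these structures alone? The forecaster reasoned that the aldehyde would be the electron-poor partner and the diene the nucleophile. It reasoned that the barrier would depend mostly on how electron-rich the diene was. It thought that a methoxy lone pair would donate into the diene more strongly than a methyl group could. The forecaster expected a mild penalty from the size of methoxy near the forming C8-C5 bond. It judged that this penalty would cancel only part of the electronic gain. The forecaster concluded that the methoxy member would have the lower barrier, and it guessed a figure for the gap.

Unless the sentence names something else, read every energy as electronic energy at ωB97M-V/def2-TZVP on geometries from B3LYP-D3(BJ)/def2-SVP in the gas phase and every barrier as measured from the separated molecules. On the direction of the effect, the blind forecast that the methoxy member would have the lower barrier does not hold: the barrier in electronic energy above the separated molecules at ωB97M-V/def2-TZVP//B3LYP-D3(BJ)/def2-SVP in the gas phase for the methyl member, 19.6 kcal/mol, is lower than that for the methoxy member, 21.6 kcal/mol. The blind forecast of 2.0 kcal/mol for the gap by which the methoxy member would lie below the other, both barriers taken in electronic energy above the separated molecules at ωB97M-V/def2-TZVP//B3LYP-D3(BJ)/def2-SVP in the gas phase, came out 4.0 kcal/mol too large. What separation does the calculation itself give? The barrier in electronic energy above the separated molecules at ωB97M-V/def2-TZVP//B3LYP-D3(BJ)/def2-SVP in the gas phase of the methoxy member lies 2.0 kcal/mol above that of the methyl member.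

Energies alone leave the transition states unseen. By bond order is meant the Wiberg bond order in the IAO basis, by charge the IAO charge, at B3LYP-D3(BJ)/def2-SVP. Where on the path does each saddle point stand? The transition state is central in both members.

The varied group stands on C8, and the questions start there. What charge does that atom carry at the saddle point? In the calculation, the charge on C8 at the transition state of the methyl member, 0.01 e, is more negative than that at the transition state of the methoxy member, 0.19 e. C8 bonds to C5, the carbonyl carbon of the aldehyde. What charge sits there? The charge on C5 at the transition state of the methyl member, 0.13 e, is more positive than that at the transition state of the methoxy member, 0.10 e.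

Do these differences reach the two new bonds and the other end of the ring? How far has each bond come, and what charge do C7 and O4 carry? The two members are about the same in the share of its change in bond order that C8-C5 has made, the share of its change in bond order that C7-O4 has made, the charge on C7 and the charge on O4, all at the transition state.

Then there is the far end of the step: where does each member finish relative to its starting molecules? Here the reaction energy in electronic energy between the separate, relaxed molecules of the two sides at ωB97M-V/def2-TZVP//B3LYP-D3(BJ)/def2-SVP in the gas phase for the methoxy member, -11.0 kcal/mol, is higher than that for the methyl member, -14.2 kcal/mol.

One question remains, on the method. What do the two barriers look like with the method that supplied the geometries? The barrier in electronic energy above the separated molecules at B3LYP-D3(BJ)/def2-SVP in the gas phase for the methoxy member, 16.6 kcal/mol, is higher than that for the methyl member, 14.9 kcal/mol.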